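`C[CH2:4][OH:7].CC(C)(CC#N)[CH:8]=[O:1]>>C[CH:4]=[O:7].CC(C)(CC#N)[CH2:8][OH:1]`

`C[CH2:4][OH:7].COC(C)(C)[CH:8]=[O:1]>>C[CH:4]=[O:7].COC(C)(C)[CH2:8][OH:1]`

One class holds both reactions shown: taken from left to right as drawn, either one is an uncatalysed transfer of two hydrogens from an alcohol to a carbonyl group.

Both reactions share one alcohol and one aldehyde carbon framework. The left-hand side of each holds ethanol, in which C4 bears H4 and O7, and O7 bears H7, beside an aldehyde whose carbon C8 is double-bonded to O1 and attached to a quaternary carbon with two methyl groups. The right-hand side of each holds acetaldehyde, with C4 double-bonded to O7, beside a primary alcohol in which C8 bears the former H4 and O1 bears the former H7. Two bonds form, H4-C8 and H7-O1, and two break, H4-C4 and O7-H7. C4-O7 rises to a double bond, and C8-O1 drops to a single bond. The one group changed is the remaining substituent on the quaternary carbon: a cyanomethyl group in the cyanomethyl member, drawn first, and a methoxy group in the methoxy member, drawn second. The cyanomethyl group is attached through its methylene carbon, the methoxy group through its oxygen. On both sides of each reaction, the group stands next to C8, on the neighbouring quaternary carbon, with that carbon and C8 between it and O1.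

For both members the reaction energy is taken between the separate, relaxed molecules of the two sides, right-hand side less left-hand side; the reaction energies compared come from the single level B3LYP-D3(BJ)/def2-SVP, for the gas phase; the structures of reactants and products were optimised once, at B3LYP-D3(BJ)/def2-SVP, and their harmonic frequencies come from that level too; a difference of 1.0 kcal/mol or less is too close to call; above that, the lower reaction energy is the more negative or less positive one; in the free energies the temperature is 298.15 K and each molecule is an ideal gas at 1 atm.

The cyanomethyl member has a reaction energy of -1.5 kcal/mol in electronic energy, the methoxy member one of -4.2 kcal/mol; the two differ by 2.7 kcal/mol, with the methoxy member the lower.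

The cyanomethyl member's reaction energy in free energy amounts to -1.5 kcal/mol, the methoxy member's to -4.0 kcal/mol, so that the methoxy member lies 2.5 kcal/mol lower.

Run the methoxy member's reaction forwards and the cyanomethyl member's backwards, on paper: the energy of that exchange is the methoxy member's reaction energy less the cyanomethyl member's.

Between electronic energy and free energy the shifts in reaction energy are 0.0 kcal/mol for the cyanomethyl member, +0.2 kcal/mol for the methoxy member; the difference between the two changes by 0.2 kcal/mol, from -2.7 kcal/mol to -2.5 kcal/mol.

The count for this class covers 242 pairs built from 215 reactions: 0.4 kcal/mol is the median size of a difference's change, 0.9 kcal/mol that of a reaction energy's shift; in eight pairs out of ten the change is 0.9 kcal/mol or less; 153 pairs can be ranked in electronic energy, and in free energy the ranking is unchanged in 142, reversed in none and lost, as too close, in 11; that count includes this pair.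

Given a further pair from this class, take the difference in free energy to be its value in electronic energy: within 0.9 kcal/mol of that value eight times out of ten; of the 153 ranked pairs the ranking survives in 142; for a single reaction energy the median shift is 0.9 kcal/mol, two times the difference's 0.4 kcal/mol or more; the counts compare one setting with the other and give no verdict on the harmonic treatment.

Held against that rule, this pair's difference changes by 0.2 kcal/mol, within the rule's 0.9 kcal/mol; the methoxy member stays the lower member, in electronic energy and in free energy.

How often such an estimate holds was counted on some computed cases of the class; for further cases it may hold less often.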